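`[OH+]=C(/[CH:6]=[CH:9]/F)/[CH:4]=[CH:5]/c1ccccc1`

Straight off the drawing: C5 carries a phenyl ring, C9 carries a fluorine, and C4 and C6 both sit directly on the one unlabelled carbon that bears the oxygen: `[OH+]=C(/[CH:6]=[CH:9]/F)/[CH:4]=[CH:5]/c1ccccc1>>OC1=[CH:4][C@H:5](c2ccccc2)[C@@H:9](F)[CH+:6]1`. As drawn, from left to right, this step is a Nazarov cyclisation.

The reactant is a protonated divinyl ketone, with the positive charge drawn on oxygen and a double bond from that oxygen to its carbon. Two alkene arms hang off the oxygen-bearing carbon. One arm is C4-C5, with the phenyl ring on its end carbon, C5. The other arm is C9-C6, with the fluorine on its end carbon, C9. Each of C4, C5, C6 and C9 holds one hydrogen, and both alkenes are drawn trans. Reading along the carbon skeleton gives an open chain of five atoms: C5, C4, the oxygen-bearing carbon, C6, C9. So the two ends of that chain are the phenyl-bearing C5 and the fluorine-bearing C9.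

Those two ends are what get joined. C9-C5 forms, and that is the one new bond between labelled atoms; nothing breaks. C9-C6 drops to a single bond, and C4-C5 drops to a single bond as well.

The product has a new five-membered carbocycle. Its oxygen is now a neutral hydroxyl group, and a new double bond joins C4 to the hydroxyl-bearing carbon. C5 keeps its phenyl ring and C9 its fluorine, both now drawn as stereocentres, and C6 bears the formal positive charge.

Counted from the reactant at its lowest located minimum; in this class one molecule passes through the saddle point; all at B3LYP-D3(BJ)/def2-SVP in the gas phase, the geometries and harmonic frequencies too. The energy that vibrations keep at absolute zero, the zero-point energy, differs between starting point and saddle point: that difference is added. This reaction's barrier: 30.1 kcal/mol in electronic energy, 29.0 kcal/mol with zero-point energy; the correction is -1.1 kcal/mol. 133 reactions counted for the class: a median correction of -0.8 kcal/mol, four in five between -1.0 kcal/mol and -0.5 kcal/mol. A margin of 0.3 kcal/mol around the electronic barrier less 0.8 kcal/mol took in at least four in five of these reactions: keep it for a further reaction. 30.1 kcal/mol less 0.8 kcal/mol leaves 29.3 kcal/mol; computed: 29.0 kcal/mol; the gap, 0.3 kcal/mol, lies inside the margin.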